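`C/[N:3]=[N+:7](\C)[N-:8]C(=O)C(F)(F)F.c1cc([C:9]#[CH:5])ccn1`

Both reactions pair the same nitrogen chain with a terminal alkyne. The chain, `C/[N:3]=[N+:7](\C)[N-:8]C(=O)C(F)(F)F`, runs from N3 through N7 to N8: N3 and N7 each carry a methyl group, N7 bears the formal positive charge, and N8, with the formal negative charge, carries the trifluoroacetyl group. Each alkyne has a hydrogen on its terminal carbon C5, and C9 carries the group that varies: a 4-pyridyl ring in `[CH:5]#[C:9]c1ccncc1`, an isopropyl group in `[CH:5]#[C:9]C(C)C`. Two bonds form, N3-C5 and N8-C9, and these close a ring of five atoms: N3, N7, N8, C9 and C5. The one change sits directly on an atom that gains a bond, at the alkyne end that meets the acylated nitrogen.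

The forecaster reasoned that conjugation of the 4-pyridyl ring with the triple bond would let electron density developing at C9 spill into the ring. It reasoned that bending the alkyne should then cost less. The forecaster expected no such help from the isopropyl group. It concluded that the 4-pyridyl member would have the lower barrier, and it guessed a figure for the gap.

The level is ωB97M-V/def2-TZVP//B3LYP-D3(BJ)/def2-SVP in the gas phase and the energies are given in electronic energy, unless something else is named; a barrier is counted from the separated molecules. On the direction of the effect, the blind forecast that the 4-pyridyl member would have the lower barrier does not hold: the barrier in electronic energy above the separated molecules at ωB97M-V/def2-TZVP//B3LYP-D3(BJ)/def2-SVP in the gas phase for the isopropyl member, 11.3 kcal/mol, is lower than that for the 4-pyridyl member, 12.8 kcal/mol. The blind forecast of 2.5 kcal/mol for the gap by which the 4-pyridyl member would lie below the other, both barriers taken in electronic energy above the separated molecules at ωB97M-V/def2-TZVP//B3LYP-D3(BJ)/def2-SVP in the gas phase, came out 4.0 kcal/mol too large. In the calculation, the barrier in electronic energy above the separated molecules at ωB97M-V/def2-TZVP//B3LYP-D3(BJ)/def2-SVP in the gas phase of the 4-pyridyl member lies 1.5 kcal/mol above that of the isopropyl member.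

Now each transition state. The group sits on C9, and the question that comes next concerns N8-C9, the new bond at that carbon. N8-C9 at the transition state of the isopropyl member, 2.29 Å, is shorter than that bond at the transition state of the 4-pyridyl member, 2.41 Å. The bond orders are of Wiberg's kind, in the IAO basis, at B3LYP-D3(BJ)/def2-SVP. In these terms, the share of its change in bond order that N8-C9 has made at the transition state of the isopropyl member, 26%, is larger than that at the transition state of the 4-pyridyl member, 20%. The other new bond is N3-C5, at the terminal carbon. N3-C5 at the transition state of the 4-pyridyl member, 1.97 Å, is shorter than that bond at the transition state of the isopropyl member, 2.06 Å. Its progress comes next: the share of its change in bond order that N3-C5 has made at the transition state of the isopropyl member, 34%, and that at the transition state of the 4-pyridyl member, 38%, are about the same. Taking each member on its own, N8-C9 at the transition state of the 4-pyridyl member, 2.41 Å, is longer than N3-C5, 1.97 Å, while N8-C9 at the transition state of the isopropyl member, 2.29 Å, is longer than N3-C5, 2.06 Å. The transition state is early in both members.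

The step ends in the products `CN1C=C(c2ccncc2)N(C(=O)C(F)(F)F)N1C` and `CC(C)C1=CN(C)N(C)N1C(=O)C(F)(F)F`, and in the calculation the reaction energy in electronic energy between the separate, relaxed molecules of the two sides at ωB97M-V/def2-TZVP//B3LYP-D3(BJ)/def2-SVP in the gas phase for the 4-pyridyl member, -61.4 kcal/mol, is higher than that for the isopropyl member, -63.3 kcal/mol. The optimised geometries carry barriers of their own, and the barrier in electronic energy above the separated molecules at B3LYP-D3(BJ)/def2-SVP in the gas phase for the 4-pyridyl member, 5.8 kcal/mol, is higher than that for the isopropyl member, 4.4 kcal/mol.

How does the N3-C5 distance at the transition state go with the barrier in this pair?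

In this pair the lower barrier in electronic energy above the separated molecules at ωB97M-V/def2-TZVP//B3LYP-D3(BJ)/def2-SVP in the gas phase goes with the longer N3-C5 distance at the transition state.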